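How does this bromine-bearing nitrile oxide join a sulfonyl nitrile, and how high is the barrier of that step?

Start with the groups at the reacting atoms, in the reaction as drawn: `Br[C:3]#[N+:4][O-:7].CS(=O)(=O)[C:2]#[N:9]>>CS(=O)(=O)[c:2]1[o:7][n:4][c:3](Br)[n:9]1`. The step drawn here, read from left to right, is a 1,3-dipolar cycloaddition of a nitrile oxide to a nitrile.

The nitrile oxide, `[O-:7][N+:4]#[C:3]Br`, is an unbranched chain. Bromine sits directly on C3, C3 is joined to N4 by a triple bond, and N4 is joined to O7 by a single bond. N4 carries a formal positive charge and O7 a formal negative charge. The two ends of this unit are C3, with its bromine, and O7, which bears nothing further.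

The nitrile, `CS(=O)(=O)[C:2]#[N:9]`, has its triple bond between C2 and N9. C2 carries a methylsulfonyl group, attached through sulfur, and that sulfur also holds two oxygen atoms and a methyl group. N9 is terminal and bears nothing else. No hydrogen sits on any of the reacting atoms.

Two bonds form, and the labels give the pairing. C3-N9 joins the bromine-bearing carbon to the nitrile nitrogen, and O7-C2 joins the oxide oxygen to the sulfonyl-bearing carbon. C3-N4 and N9-C2 are each drawn as triple bonds on the left and stand as ring bonds on the right. N4-O7 is drawn single on both sides. The carbon-bromine and carbon-sulfur bonds stay out of the changes. At the saddle point the reacting atoms form a ring of five atoms.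

The product, `CS(=O)(=O)[c:2]1[n:9][c:3](Br)[n:4][o:7]1`, has a new five-membered ring of O7, N4, C3, N9 and C2, with no formal charges; C3 bears the bromine and C2 the methylsulfonyl group.

Counted from the separated molecules: electronic energies, gas phase, geometries from B3LYP-D3(BJ)/def2-SVP throughout. At M06-2X/def2-TZVP this step's barrier is 11.8 kcal/mol, at ωB97M-V/def2-TZVP 8.7 kcal/mol: a move by -3.1 kcal/mol. Of its class 56 steps are computed alike: for them that move has a median of -2.9 kcal/mol, and eight of ten lie between -3.3 kcal/mol and -2.1 kcal/mol: this step lies inside that span. A next step of this class computed alike: its barrier at M06-2X/def2-TZVP plus the class's median, give or take 0.8 kcal/mol, is what to expect at ωB97M-V/def2-TZVP: it held in eight of ten or more of these steps. For this step too the sum came within the allowance: 8.9 kcal/mol, 0.2 kcal/mol from its barrier at ωB97M-V/def2-TZVP; without the median added the miss is 3.1 kcal/mol; this step is one of the 56 steps counted.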